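`[H]/[N:8]=[C:5](\N)N[NH:3][CH:7]=O`

On C5 of `[H]/[N:8]=[C:5](\N)N[NH:3][CH:7]=O` sit three nitrogens: an amino group, the imine nitrogen N8, joined to C5 by a double bond and bearing one hydrogen, and an unlabelled nitrogen with one hydrogen. That unlabelled nitrogen is bonded to N3. N3 bears one hydrogen and the formyl group, whose carbon is C7, with its own hydrogen and its double bond to oxygen. The molecule is an open chain.

Where does the step lead? It is drawn as `[H]/[N:8]=[C:5](\N)N[NH:3][CH:7]=O>>N[C:5]1([NH:8][CH:7]=O)N[NH:3]1`.

By its class are meant the steps of two public data sets, computed anew, that share its pattern of bonds formed, broken and changed in order between the same elements.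

Which bonds change? Two bonds form and one breaks. N3-C7 breaks, so the formyl group parts from N3. C7-N8 forms, and the same formyl group now stands on the imine nitrogen. N3-C5 forms as well. C5-N8 drops to a single bond. The nitrogen-nitrogen bond between N3 and its unlabelled neighbour stays in place, and the amino group on C5 takes no part in the bond changes.

Which atoms make up the reacting centre? They are N3, C5, N8 and C7, and at the transition state these reacting atoms form a ring of four atoms.

What is new in `N[C:5]1([NH:8][CH:7]=O)N[NH:3]1`? C5, N3 and the unlabelled nitrogen now close a three-membered ring, with the two nitrogens bonded to each other. C5 bears two ring nitrogens, the amino group and N8. N8 bears one hydrogen and the formyl group, and N3 keeps its one hydrogen.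

Gas phase, electronic energies, barriers from the minimum at the reactant end of the path; the geometries come from B3LYP-D3(BJ)/def2-SVP.

From B3LYP/def2-SVP to B3LYP-D3(BJ)/def2-SVP this step's barrier goes from 64.9 kcal/mol to 64.6 kcal/mol: by -0.3 kcal/mol.

That move has a median of -0.6 kcal/mol in its class (101 steps computed alike) and runs from -1.7 kcal/mol to +0.2 kcal/mol in eight of ten: this step lies inside that span.

The barrier at B3LYP/def2-SVP with the class's median added came within 1.1 kcal/mol of the barrier at B3LYP-D3(BJ)/def2-SVP in eight of ten or more of these steps: allow for as much on a next step of the class.

For this step the sum is 64.3 kcal/mol and the barrier at B3LYP-D3(BJ)/def2-SVP 64.6 kcal/mol: 0.3 kcal/mol apart, within the allowance; with nothing added the two barriers lie 0.3 kcal/mol apart; this step is itself among the 101 steps counted.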